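`COC(=O)c1ccc([C:8]2=[CH:9][O:4][C:3]2(C)C)cc1>>COC(=O)c1ccc([C:8]([CH:9]=[O:4])=[C:3](C)C)cc1`

`C[C:3]1(C)[O:4][CH:9]=[C:8]1F>>C[C:3](C)=[C:8](F)[CH:9]=[O:4]`

Taken from left to right as drawn, the one reaction is a four-electron ring opening of a 2H-oxete and so is the other.

The group on C8 is the single change between the two structures: the 4-(methoxycarbonyl)phenyl member carries a 4-(methoxycarbonyl)phenyl group there, and the fluoro member carries a fluorine atom. On the left-hand side of each reaction stands a four-membered ring of three carbons and one oxygen. Going round that ring, C8 is joined to C9 by a double bond, C9 to O4, O4 to C3, and C3 back to C8; C3 bears two methyl groups. On the right-hand side stands an open-chain aldehyde, with C9 as the aldehyde carbon, O4 as its oxygen, and C8 linking C9 to C3. In both members, O4-C3 breaks. O4-C9 rises to a double bond, C8-C3 rises to a double bond, and C9-C8 drops to a single bond. The changed group is bonded to C8 on both sides, and C8 is an atom whose bonds change. In the fluoro member, the fluorine atom itself stands on C8. In the 4-(methoxycarbonyl)phenyl member, a carbon of the benzene ring stands on C8, and the methoxycarbonyl group lies opposite that carbon on the benzene ring, removed from every atom whose bonds change.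

Neither the level nor the medium changes: each number is a reaction energy at B3LYP-D3(BJ)/def2-SVP in the gas phase; neither kind of energy has structures of its own: structures and harmonic frequencies are those of B3LYP-D3(BJ)/def2-SVP; either member's reaction energy is a difference between the reactant and the product, each at its lowest located minimum: right-hand side less left-hand side; two reaction energies within 1.0 kcal/mol of each other are too close to call; otherwise the more negative one is named as the lower; free energy is meant at 298.15 K, with each molecule as an ideal gas at 1 atm. In electronic energy, -18.2 kcal/mol is computed as the reaction energy of the 4-(methoxycarbonyl)phenyl member, -32.5 kcal/mol as that of the fluoro member; the two differ by 14.3 kcal/mol, with the fluoro member the lower. In free energy the reaction energy of the 4-(methoxycarbonyl)phenyl member is -19.9 kcal/mol and that of the fluoro member -34.3 kcal/mol; the difference comes to 14.4 kcal/mol, and the lower value belongs to the fluoro member. The difference, the fluoro member's reaction energy less the 4-(methoxycarbonyl)phenyl member's, is itself a reaction energy: that of a formal exchange, the fluoro member's reaction run forwards and the 4-(methoxycarbonyl)phenyl member's run backwards. Between electronic energy and free energy the shifts in reaction energy are -1.7 kcal/mol for the 4-(methoxycarbonyl)phenyl member, -1.8 kcal/mol for the fluoro member; the difference reads -14.3 kcal/mol in electronic energy and -14.4 kcal/mol in free energy and so changes by 0.1 kcal/mol. From 264 reactions of this class 368 pairs were formed and counted: one reaction energy shifts by 1.4 kcal/mol and a pair's difference by 0.4 kcal/mol (median sizes); in eight pairs out of ten the difference changes by 0.7 kcal/mol at most; ranking is possible in electronic energy for 303 pairs: in free energy the ranking comes out the same in 290, opposite in none, too close to call in 13; this pair is part of that count. In the case of one more pair from this class, take the difference in free energy to be its value in electronic energy: within 0.7 kcal/mol of that value eight times out of ten; the ranking is kept in 290 of 303 ranked pairs; one reaction energy alone shifts by 1.4 kcal/mol in the median, at least double the 0.4 kcal/mol of a difference; the counts compare one setting with the other and give no verdict on the harmonic treatment. In this pair the difference changes by 0.1 kcal/mol, within the rule's 0.7 kcal/mol; and the fluoro member keeps the lower reaction energy from electronic energy to free energy.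

How often such an estimate holds was counted on some computed cases of the class; for further cases it may hold less often.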